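`CC(C)/[CH:9]=[S+:7]/[O-:8].FC(F)(F)[C:1]#[CH:4]`

Five atoms make up the ring in which the bonds change: C9, S7 and O8 from one partner, C1 and C4 from the other. The reaction as drawn is `CC(C)/[CH:9]=[S+:7]/[O-:8].FC(F)(F)[C:1]#[CH:4]>>CC(C)[C@H:9]1[S:7][O:8][CH:4]=[C:1]1C(F)(F)F`.

As drawn, from left to right, this step is a 1,3-dipolar cycloaddition of a sulfine (a thiocarbonyl oxide) to an alkyne.

What does each partner bring? In the sulfine, C9 carries a hydrogen and an isopropyl group and stands in a double bond to S7. S7 bears the positive formal charge, and O8, attached to S7, bears the negative one. In the alkyne, C1 carries the trifluoromethyl group, C4 carries a hydrogen, and a triple bond joins the two carbons.

Which atom meets which? The product side of the drawing settles that. C9-C1 forms, and O8-C4 forms. The trifluoromethyl group therefore stands on the ring carbon next to C9, and the hydrogen of the alkyne stands on the ring carbon next to O8.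

What happens to the bonds already present? C9-S7 drops to a single bond. C1-C4 drops to a double bond, and this double bond lies inside the new ring. The formal charges of the sulfine are gone from the drawing of the product, a neutral five-membered ring that holds sulfur and oxygen side by side.

The drawing ends there, and it leaves several questions open. Where on the path does the transition state lie? How high is it? How many stages does the path run through? And do C9-C1 and O8-C4 change together or one after the other?

To follow the path, two conventions are needed. For the numbers that come next, energies are given in electronic energy at B3LYP-D3(BJ)/def2-SVP in the gas phase, unless something else is named, and a barrier is counted from the complex of the two partners. Throughout, by bond order is meant the Wiberg bond order in the IAO basis, by charge the IAO charge.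

What there is to look at in the molecule is the pair of gaps between the atoms that the new bonds join, C9 with C1 and O8 with C4. At 24% of the stretch of the path in which the bonds change the electronic energy at B3LYP-D3(BJ)/def2-SVP in the gas phase is 11.9 kcal/mol above the complex of the two partners, with C9-C1 at 2.50 Å (bond order 0.14), O8-C4 at 2.20 Å (0.19).

Where, then, does the top of the path stand? The transition state lies at 38% of the stretch of the path in which the bonds change, and judged by how far the bond changes have come, the transition state is early.

How high is that top? The saddle point carries a barrier of 13.9 kcal/mol in electronic energy above the complex of the two partners at B3LYP-D3(BJ)/def2-SVP in the gas phase. Right beside it stands a barrier of 21.5 kcal/mol in electronic energy above the complex of the two partners at ωB97M-V/def2-TZVP//B3LYP-D3(BJ)/def2-SVP in the gas phase.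

How many stages are there between the two ends? The path runs in one stage.

Do the two new bonds change together or one after the other? At the transition state, O8-C4 and C9-C1 are about equally far along. Over the stretch itself, C9-C1 is half changed at 54% of the stretch of the path in which the bonds change, and O8-C4 is half changed at 52% of that stretch.

Beyond the saddle point, the same two gaps are the thing to look at once more, now with the ring of five atoms in view. At 96% of the stretch of the path in which the bonds change the electronic energy at B3LYP-D3(BJ)/def2-SVP in the gas phase is 40.6 kcal/mol below the complex of the two partners, with C9-C1 at 1.69 Å (bond order 0.93), O8-C4 at 1.38 Å (1.07).

At 96% of that stretch the path is not yet at its end: the energy there lies 25.9 kcal/mol above the minimum at the product end of the path. The step has a reaction energy in electronic energy between the minima at the two ends of the path at B3LYP-D3(BJ)/def2-SVP in the gas phase that comes to -66.5 kcal/mol. Oxidised sulfur needs a larger basis than def2-SVP. With the geometries unchanged, a better level, ωB97M-V/def2-TZVP, gives this step a reaction energy of -56.0 kcal/mol.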